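`N[C:8](N[O:1][CH:2]=O)=[O:6]`

The ring of reacting atoms at the transition state has four members, C8, O1, C2 and O6, and they stand in this reaction: `N[C:8](N[O:1][CH:2]=O)=[O:6]>>N[C:8]1([O:6][CH:2]=O)N[O:1]1`. The steps of one class all share one pattern of changing bonds between the same elements; in this step two carbon-oxygen bonds form, a carbon-oxygen bond breaks and a carbon-oxygen double bond becomes a single bond; the members are steps that start from one molecule, taken from two public data sets and computed anew. Of a structure only the changing bonds, and which of them have an atom in common, decide on membership; 10 non-hydrogen atoms is the largest member's size.

The starting molecule is an open chain. C8 is a carbonyl carbon with O6 doubly bonded to it, and it also carries an amino group and a second nitrogen that bears one hydrogen. This second nitrogen is bonded to O1, the oxygen that links it to the far end of the chain. O1 is bonded in turn to C2, a formyl carbon with one hydrogen and a doubly bonded oxygen of its own. Each of the two carbons of the ring of reacting atoms gains a new oxygen partner. C2-O1 breaks and C2-O6 forms, and C8-O1 forms while C8-O6 drops to a single bond. What is new in the product is a three-membered ring of C8, the second nitrogen and O1. C8 now bears four single-bonded neighbours: the amino nitrogen, the ring nitrogen, O1 and O6. C2 now bears O6 in place of O1.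

In this class one molecule passes through the saddle point; level, geometries and harmonic frequencies: B3LYP-D3(BJ)/def2-SVP, gas phase; both barriers count from the minimum at the reactant end of the path. The energy that vibrations keep at absolute zero, the zero-point energy, differs between starting point and saddle point: that difference is added to the electronic barrier. With zero-point energy the barrier of this step reads 56.9 kcal/mol, in electronic energy 57.9 kcal/mol: they differ by the correction, -1.0 kcal/mol. 65 steps of the class are counted: their median correction is -1.8 kcal/mol, and four of five run from -3.2 kcal/mol to -1.1 kcal/mol; this step's correction lies over that range. The rule to carry over: electronic barrier less 1.8 kcal/mol gives the barrier with zero-point energy, within 1.4 kcal/mol for at least four in five counted steps. Here: 56.1 kcal/mol with the median correction, 56.9 kcal/mol by the calculation: 0.8 kcal/mol apart, inside the margin; the margin is the longer of that range's two sides from the median, so a step beyond the end nearer the median can still lie inside it.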